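`C/[CH:9]=[N:2]\[C:1](N)(O)[NH2:3]`

Start with what the drawing gives you: a methyl group and one hydrogen on C9 and, on C1, a hydroxyl group and two amino groups, one of them labelled N3: `C/[CH:9]=[N:2]\[C:1](N)(O)[NH2:3]>>C[C@@H:9](/[N:2]=[C:1](/N)O)[NH2:3]`. A carbon-nitrogen bond forms, a carbon-nitrogen bond breaks, a carbon-nitrogen single bond becomes a double bond and a carbon-nitrogen double bond becomes a single bond: this step and the other members of its class, steps that start from one molecule, taken from a public data set and computed anew, share this pattern of bonds. Of a structure only the changing bonds, and which of them have an atom in common, decide on membership; 10 non-hydrogen atoms is the largest member's size. What do you have at the start? You have one open-chain molecule. C9 is joined to N2 by a double bond, and N2 is joined to C1 by a single bond. C1 carries four single bonds: to N2, to N3, to the hydroxyl oxygen and to the unlabelled amino nitrogen. Which bonds change? Look at N3 and follow its two bonds. The C1-N3 bond breaks, and the new N3-C9 bond forms. Now look at the two bonds to N2. C9-N2 drops to a single bond, and C1-N2 rises to a double bond. Which atoms take part at the saddle point? C1, N2, C9 and N3 form a ring of four atoms there. And what is new in the product? C9 now bears the amino group of N3 beside its methyl group, its hydrogen and N2, while C1 bears the hydroxyl group, the unlabelled amino group and a double bond to N2. Measured from the minimum at the reactant end of the path, the two barriers share one level, B3LYP-D3(BJ)/def2-SVP in the gas phase, which also gave geometries and harmonic frequencies; in this class one molecule passes through the saddle point. The energy that vibrations keep at absolute zero, the zero-point energy, differs between starting point and saddle point: that difference is added to the electronic barrier. This step's barrier goes from 50.7 kcal/mol in electronic energy to 49.2 kcal/mol with zero-point energy: by -1.5 kcal/mol. 99 of this class's steps give a median correction of -1.6 kcal/mol; their middle four fifths span -2.5 kcal/mol to -0.8 kcal/mol; the step told here lies inside that range. An estimate for a further step of the class: its electronic barrier with 1.6 kcal/mol taken off, give or take 0.9 kcal/mol; at least four counted steps in five bear that out. Tried on this step: 50.7 kcal/mol with 1.6 kcal/mol taken off comes to 49.1 kcal/mol; the calculation gives 49.2 kcal/mol: 0.1 kcal/mol off, inside the margin.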